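Two bonds have to be made and two broken in `c1coc(-[c:8]2nc[cH:6][n:3][n:1]2)n1.Clc1cccc([C:5]#[CH:7])c1>>Clc1cccc(-[c:5]2[c:8](-c3ncco3)nc[cH:6][cH:7]2)c1.[N:1]#[N:3]`: C6-C7 and C8-C5 form, C6-N3 and N1-C8 break. Look at the left-hand ring, `[cH:6]1cn[c:8](-c2ncco2)[n:1][n:3]1`. It has six atoms, with N1 and N3 side by side, and C8 carries a second ring, the five-membered one with oxygen and nitrogen in it. The other partner, `[CH:7]#[C:5]c1cccc(Cl)c1`, offers C5, which bears the chlorophenyl group, and C7, the terminal carbon. And what comes out? N1 and N3 leave as dinitrogen, `N#N`, and C5 and C7 take their places in a new six-membered ring, `Clc1cccc(-c2cccnc2-c2ncco2)c1`.

As drawn, from left to right, this step is a Diels-Alder reaction of a triazine or pyridazine with an alkyne in which dinitrogen leaves in the same kinetic step. From the saddle point the path followed at this level leads down to the aromatic ring and dinitrogen and passes the bicyclic adduct's geometry without stopping at a minimum.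

What is open, then? How high is the barrier of this step? How far does that number move with the kind of energy? And how far does it move with the point you count from?

One convention comes first: read every energy as electronic energy at ωB97M-V/def2-TZVP on geometries from B3LYP-D3(BJ)/def2-SVP in the gas phase unless the sentence names something else, and every barrier as measured from the separated molecules. On that footing the calculation gives a barrier above the separated molecules, in electronic energy at ωB97M-V/def2-TZVP//B3LYP-D3(BJ)/def2-SVP in the gas phase that comes to 21.8 kcal/mol.

Now go through the kinds of energy in turn. What happens when you include the zero-point energy? You then have a barrier above the separated molecules, in electronic energy with zero-point energy at ωB97M-V/def2-TZVP//B3LYP-D3(BJ)/def2-SVP in the gas phase that comes to 22.3 kcal/mol. The enthalpy of activation is the difference in enthalpy between the saddle point and the reactants, with zero-point and thermal terms included. For this step you find a barrier above the separated molecules, in enthalpy at ωB97M-V/def2-TZVP//B3LYP-D3(BJ)/def2-SVP in the gas phase that comes to 21.8 kcal/mol. And free energy? Here the step shows a barrier above the separated molecules, in free energy (harmonic, 1 atm) at ωB97M-V/def2-TZVP//B3LYP-D3(BJ)/def2-SVP in the gas phase that comes to 36.4 kcal/mol. Treat the low modes after Grimme, and the same saddle point carries a barrier above the separated molecules, in free energy (low modes after Grimme, 1 atm) at ωB97M-V/def2-TZVP//B3LYP-D3(BJ)/def2-SVP in the gas phase that comes to 37.3 kcal/mol. Change the standard state in the harmonic treatment, and you read a barrier above the separated molecules, in free energy (harmonic, 1 M) at ωB97M-V/def2-TZVP//B3LYP-D3(BJ)/def2-SVP in the gas phase that comes to 34.5 kcal/mol. With that standard state and the Grimme treatment together, the step has a barrier above the separated molecules, in free energy (low modes after Grimme, 1 M) at ωB97M-V/def2-TZVP//B3LYP-D3(BJ)/def2-SVP in the gas phase that comes to 35.4 kcal/mol.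

From where do you count? Two partners can form a complex, and that complex offers a second zero. Counted from the complex of the two partners the barrier in electronic energy at B3LYP-D3(BJ)/def2-SVP in the gas phase is 10.7 kcal/mol higher than counted from the separated molecules. One caution: in a basis of this size each partner borrows the other's basis functions once the two are close, which lowers the complex and the transition state by a few kcal/mol against the separated molecules (basis-set superposition). Now return to the complex as your zero, and stay with the two kinds of energy you have met. The step then has a barrier above the complex of the two partners, in electronic energy at ωB97M-V/def2-TZVP//B3LYP-D3(BJ)/def2-SVP in the gas phase that comes to 29.8 kcal/mol. Its free-energy counterpart is a barrier above the complex of the two partners, in free energy (low modes after Grimme, 1 atm) at ωB97M-V/def2-TZVP//B3LYP-D3(BJ)/def2-SVP in the gas phase that comes to 31.8 kcal/mol.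

Where does the step lead? The path shows a reaction energy between the minima at the two ends of the path, in electronic energy at B3LYP-D3(BJ)/def2-SVP in the gas phase that comes to -90.9 kcal/mol. The step has a reaction energy between the minima at the two ends of the path, in electronic energy at ωB97M-V/def2-TZVP//B3LYP-D3(BJ)/def2-SVP in the gas phase that comes to -95.6 kcal/mol.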